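On seeing `CC(C)(C)[N+:8](=[CH2:2])[O-:5].C[C:1]#[C:9]C=O>>CC(C)(C)[N:8]1[CH2:2][C:9](C=O)=[C:1](C)[O:5]1`, the forecaster thought of the aldehyde group on C9. It reasoned, mistakenly, that this group should make C9 the electrophilic end of the triple bond, when in fact that end is the far carbon, C1. It also mistook C2 for the nucleophilic end, which in a nitrone is the oxygen, and it reasoned that O5 would close on C1, the carbon bearing the methyl group.

The step drawn here, read from left to right, is a 1,3-dipolar cycloaddition of a nitrone to an alkyne.

Partner A is `[CH2:2]=[N+:8]([O-:5])C(C)(C)C`, which bears C2, O5 and N8, and partner B is `C[C:1]#[C:9]C=O`, which bears C1 and C9. Two bonds form, C2-C9 and O5-C1. The drawn product holds a ring of five atoms: N8, C2, C9, C1 and O5, with the tert-butyl group on N8 and the aldehyde group on C9.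

What should the saddle point look like? The forecaster expected the carbon-carbon bond to be the more developed of the two. From its mistaken picture of the alkyne, it reasoned that the aldehyde group would drive that bond, while the oxygen would have to reach what it wrongly took for a less electrophilic carbon. It guessed a length for each bond, with O5-C1 the longer one. The forecaster judged the transition state central, since one bond should be developed and the other should lag.

How high should the barrier be? The forecaster reasoned that an alkyne should react less readily than a comparable alkene, and it guessed a barrier counted from the complex of the two partners.

Where do the new bonds stand at the saddle point? The calculation finds a transition state with a single imaginary frequency of 373i cm-1, and the path has a single stage. The optimised structure has C2-C9 at 2.27 Å at the transition state. The forecast of 2.15 Å for C2-C9 came out 0.12 Å too short, which counts as a hit.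

On the oxygen side, the same structure has O5-C1 at 1.92 Å. The forecast of 2.45 Å for O5-C1 came out 0.53 Å too long.

In the finished ring, the two bonds are C2-C9 at 1.50 Å at the product end of the path and O5-C1 at 1.34 Å. Both bonds move in that one vibration: C2-C9 makes up 58% of the stretching of the two forming bonds in the imaginary mode, and O5-C1 makes up 42% of the stretching of the two forming bonds in the imaginary mode.

The next question needs a convention: the charges are IAO charges and the bond orders are of Wiberg's kind, in the IAO basis, at B3LYP-D3(BJ)/def2-SVP. How far have the bonds come? The new links carry a bond order of 0.29 for C2-C9 at the transition state and a bond order of 0.42 for O5-C1. The three bonds already present in the partners show a bond order of 1.46 for C2-N8, a bond order of 2.29 for C9-C1 and a bond order of 1.18 for N8-O5. C2-C9 has made 29% of its change in bond order, and O5-C1 has made 37% of its change in bond order. The guess that the carbon-carbon bond would be the more developed does not hold: O5-C1 is further along. On average the two forming bonds stand at 33% of their change in bond order, with a synchronicity of 0.88 at the transition state. The blind forecast that the transition state would be central does not hold: this is an early transition state.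

Which way does charge travel between the partners? The frontier orbitals come first: the gap from the HOMO of partner B to the LUMO of partner A at B3LYP-D3(BJ)/def2-SVP, 6.8 eV, is larger than the gap from the HOMO of partner A to the LUMO of partner B at B3LYP-D3(BJ)/def2-SVP, 4.2 eV. Across the pair, partner A has given up 0.13 e of charge at the transition state, and partner B has taken up 0.13 e of charge at the transition state. The oxygen end shows a charge of -0.53 e on O5 at the reactant end of the path, then a charge of -0.41 e on O5 at the transition state. At the alkyne, C9 shows a charge of -0.14 e on C9 at the reactant end of the path, then a charge of -0.18 e on C9 at the transition state.

What does all of this cost? Unless the sentence names something else, read every energy as electronic energy at ωB97M-V/def2-TZVP on geometries from B3LYP-D3(BJ)/def2-SVP in the gas phase and every barrier as measured from the complex of the two partners. The step as a whole comes out at a -51.0 kcal/mol reaction energy in electronic energy between the minima at the two ends of the path at ωB97M-V/def2-TZVP//B3LYP-D3(BJ)/def2-SVP in the gas phase.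

Bending the two molecules into their saddle-point shapes is the price to look at next: the electronic distortion energy of partner A at B3LYP-D3(BJ)/def2-SVP in the gas phase, 11.5 kcal/mol, and that of partner B, 12.2 kcal/mol, are about the same. Against that stands an electronic interaction energy of -21.5 kcal/mol between the two distorted partners at the transition state at B3LYP-D3(BJ)/def2-SVP in the gas phase.

Now the height of the saddle point itself. For this height, level after level on the same structures (the saddle point and the minima on both sides, from B3LYP-D3(BJ)/def2-SVP), the barrier in electronic energy above the complex of the two partners in the gas phase reads 14.0 kcal/mol at B3LYP-D3(BJ)/def2-SVP, 13.1 kcal/mol at B3LYP-D3(BJ)/6-31G(d), 11.8 kcal/mol at PBE0-D3(BJ)/def2-SVP, 16.8 kcal/mol at ωB97X-D/6-311+G(d,p) and 15.1 kcal/mol at ωB97M-V/def2-TZVP. The blind forecast of 17.0 kcal/mol for the barrier in electronic energy above the complex of the two partners at ωB97M-V/def2-TZVP//B3LYP-D3(BJ)/def2-SVP in the gas phase came out 1.9 kcal/mol too high, which counts as a hit.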